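To find the bonds that have to be made and broken, take the step as drawn: `C[Se@](=O)[CH2:1][CH2:9][O:5][C:2](C)=[O:4]>>C[C:2]([OH:4])=[O:5].C[Se@](=O)[CH:1]=[CH2:9]`. As drawn, from left to right, this step is an ester pyrolysis (syn elimination of an acid from a carboxylic or carbonic ester). What has to be made? H1-O4 forms. What has to go? H1-C1 breaks, and C9-O5 breaks. What are you starting from? The reactant, `C[C:2](=[O:4])[O:5][CH2:9][CH2:1][Se@](C)=O`, is an acetate ester: C2 carries a methyl group, the doubly bonded O4 and the ester oxygen O5, and O5 joins C9. C9 is a methylene carbon bonded to C1, and C1 carries H1 and a selenium atom. That atom is a selenoxide centre, bearing a methyl group and a doubly bonded oxygen. And on the product side? You get two molecules. One is acetic acid, `C[C:2](=[O:5])[OH:4]`, where C2-O4 drops to a single bond, O4 carries the former H1, and O5-C2 rises to a double bond. The other is methyl vinyl selenoxide, `[CH2:9]=[CH:1][Se@](C)=O`, where C1-C9 rises to a double bond. The geometries come from B3LYP-D3(BJ)/def2-SVP and stay the same at both levels; the energies are electronic, in the gas phase; by reaction energy is meant the difference between the separate, relaxed molecules of the two sides. This step's reaction energy is 18.2 kcal/mol at B3LYP/def2-SVP and 23.8 kcal/mol at B3LYP-D3(BJ)/def2-SVP; that is a shift of +5.6 kcal/mol. Over 220 counted steps of this class, the median shift is +4.8 kcal/mol and eight of ten fall between +3.9 kcal/mol and +6.5 kcal/mol; this step is among those counted and lies inside that span. On a further step of the class, the estimate of the reaction energy at B3LYP-D3(BJ)/def2-SVP is the value at B3LYP/def2-SVP plus 4.8 kcal/mol, give or take 1.7 kcal/mol, as far as that span reaches from the median; such a margin covers the move from one level to the other and says nothing of the error left at the second. On this step: 18.2 kcal/mol plus 4.8 kcal/mol gives 23.0 kcal/mol; at B3LYP-D3(BJ)/def2-SVP the calculation gives 23.8 kcal/mol; the difference, 0.8 kcal/mol, is inside the margin.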